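`CCC[C@@:6]1(C)[CH2:5][C:4](=O)[O:1]1>>CCC[C:6](C)=[CH2:5].O=[C:4]=[O:1]`

`C[C@@:6]1(c2ccc(F)cc2)[CH2:5][C:4](=O)[O:1]1>>C[C:6](c1ccc(F)cc1)=[CH2:5].O=[C:4]=[O:1]`

The pair shown is made of two reactions of a single class: from left to right as drawn, a loss of carbon dioxide from a beta-lactone ([2+2] cycloreversion to an alkene) each time.

One group differs between the two structures, and it stands on C6: a propyl group in the propyl member, a 4-fluorophenyl group in the 4-fluorophenyl member. Left-hand side, each member: one molecule, built on a four-membered ring. Going round that ring: O1, C4, C5, C6, and back to O1. C4 is the lactone carbonyl carbon and C5 a methylene. Right-hand side, each member: two molecules, an alkene and carbon dioxide. The alkene holds C5 as its methylene end, with C6 at the other end. Carbon dioxide holds C4 and O1. For both members, the bond changes are these: C5-C4 breaks and C6-O1 breaks; C5-C6 rises to a double bond, and O1-C4 rises to a double bond. Now the changed group. On the left-hand side it is attached directly to C6, a ring atom whose bonds to O1 and C5 both change. On the right-hand side it is still attached to C6, now an alkene carbon. In the 4-fluorophenyl member, the fluorine stands further off, on the ring carbon para to the one bonded to C6.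

The structures of reactants and products were optimised once, in the gas phase, and both media use them; a difference of 1.0 kcal/mol or less is too close to call; above that, the lower reaction energy is the more negative or less positive one; one definition serves both members: right-hand side less left-hand side, taken between the separate, relaxed molecules of the two sides; only the medium changes; the reaction energies stay electronic and at B3LYP-D3(BJ)/def2-SVP. In the gas phase the propyl member shows a reaction energy of -6.1 kcal/mol, the 4-fluorophenyl member one of -8.6 kcal/mol; the 4-fluorophenyl member's reaction energy is the lower of the two, by 2.5 kcal/mol. In a conductor-like polarizable continuum model of acetonitrile the reaction energy of the propyl member is -2.6 kcal/mol and that of the 4-fluorophenyl member -5.9 kcal/mol: a difference of 3.3 kcal/mol, and the 4-fluorophenyl member lies lower. Subtracting the propyl member's reaction energy from the 4-fluorophenyl member's gives the energy of a formal exchange: the 4-fluorophenyl member's reaction forwards, the propyl member's backwards. From the gas phase to the conductor-like model of acetonitrile, +3.5 kcal/mol is the shift of the propyl member's reaction energy and +2.7 kcal/mol that of the 4-fluorophenyl member's; the difference was -2.5 kcal/mol and becomes -3.3 kcal/mol: a change of 0.8 kcal/mol. In this class, where 196 pairs of 106 reactions are counted, a pair's difference changes by a median of 0.6 kcal/mol, against 2.7 kcal/mol for a reaction energy alone, both as sizes; in eight pairs out of ten the change is 1.0 kcal/mol or less; 140 pairs can be ranked in the gas phase, and in the conductor-like model of acetonitrile the ranking is unchanged in 120, reversed in none and lost, as too close, in 20; that count includes this pair. For one more pair from the class, no correction is applied: the difference in the gas phase is taken over in the conductor-like model of acetonitrile, and eight times out of ten that misses by 1.0 kcal/mol or less; the ranking is kept in 120 of 140 ranked pairs; one reaction energy alone shifts by 2.7 kcal/mol in the median, at least double the 0.6 kcal/mol of a difference; agreement between the two settings is counted; the accuracy of the continuum model is a separate matter. Held against that rule, this pair's difference changes by 0.8 kcal/mol, within the rule's 1.0 kcal/mol; in the gas phase as in the conductor-like model of acetonitrile, the lower reaction energy belongs to the 4-fluorophenyl member.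

How often such an estimate holds was counted on some computed cases of the class; for further cases it may hold less often.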